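What happens to a six-atom hydrogen-transfer fragmentation when the group on the carbon that gives up the hydrogen is exchanged? The two reactions are `O[CH2:5][CH2:3][CH2:8][C:9]#[N:6]>>[NH:6]=[C:9]=[CH2:8].O[CH:5]=[CH2:3]` for the hydroxy member and `C[CH2:5][CH2:3][CH2:8][C:9]#[N:6]>>C[CH:5]=[CH2:3].[NH:6]=[C:9]=[CH2:8]` for the methyl member. In both, a four-carbon chain ends in a cyano group. H5 leaves C5 and goes to N6, and the chain is cut in the middle. Three bonds are made or unmade as drawn: N6-H5 forms, C5-H5 breaks, C3-C8 breaks. The reacting atoms form a ring of six atoms at the transition state. The fragments are an alkene part holding C5 and C3, and `C=CO` or `C=CC` is its form in the two cases; the other fragment is `C=C=N` in both.

The varied group sits directly on C5, an atom that gives up a bond to hydrogen. Three things are open. How high is each barrier? How far has each of the three bonds come at the saddle point? Where does the step end in energy?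

For all that comes next, energies are given in electronic energy at ωB97M-V/def2-TZVP//B3LYP-D3(BJ)/def2-SVP in the gas phase, unless something else is named, and a barrier is counted from the minimum at the reactant end of the path. At this level of theory, going from the methyl member to the hydroxy member raises the barrier by 1.4 kcal/mol, from 72.6 kcal/mol to 74.0 kcal/mol.

The transition states are read through bond orders, and bond orders are Wiberg bond orders in the IAO basis, at B3LYP-D3(BJ)/def2-SVP. C5 carries the varied group. C5-H5 is the bond to ask about at the start. The calculation gives that C5-H5 stands at 63% of its change in bond order at the transition state of the hydroxy member, and C5-H5 stands at 64% of its change in bond order at the transition state of the methyl member. C3 is the neighbour of C5, and the next question concerns C3-C8 against C5-H5. According to the bond orders, at the transition state of the hydroxy member, C5-H5 and C3-C8 are about equally far along, and at the transition state of the methyl member, C5-H5 and C3-C8 are about equally far along. The remaining bond, N6-H5, forms at the other end of the chain from the varied group. By this model, N6-H5 stands at 64% of its change in bond order at the transition state of the hydroxy member, and N6-H5 stands at 60% of its change in bond order at the transition state of the methyl member. Set side by side at this level, the two members are about the same in the mean share of their change in bond order that the three forming and breaking bonds have made, the share of its change in bond order that N6-H5 has made, the share of its change in bond order that C5-H5 has made, the share of its change in bond order that C3-C8 has made and the synchronicity, all at the transition state. As to the place of the saddle point on the path, the calculation finds that the transition state is late in both members.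

The end of the step remains. At this level of theory, the reaction energy in electronic energy between the minima at the two ends of the path at ωB97M-V/def2-TZVP//B3LYP-D3(BJ)/def2-SVP in the gas phase for the hydroxy member, 42.0 kcal/mol, is lower than that for the methyl member, 45.6 kcal/mol. What comes with the lower barrier in this pair?

In this pair the lower barrier at ωB97M-V/def2-TZVP goes with the higher reaction energy between the minima at the two ends of the path.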